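Which bonds have to be made and broken to get from the left side to the right side of `CO[C:9](=O)[C@@:3]1(C)[CH:7]=[CH:5][CH:6]=[C:1]1CC#N>>CO[C:9](=O)[C@@H:7]1[C:3](C)=[C:1](CC#N)[CH:6]=[CH:5]1`?

C9-C7 forms and C9-C3 breaks. As drawn, from left to right, this step is a [1,5]-sigmatropic shift of an acyl group around a cyclopentadiene ring.

Take the reactant as drawn. It is a five-membered carbon ring made of C3, C7, C5, C6 and C1, and C3 is its one saturated ring atom. C3 is a stereocentre with four carbon neighbours: the ring atoms C7 and C1, a methyl group, and C9, the carbonyl carbon of a methyl ester. The ring holds two double bonds, one between C7 and C5 and one between C6 and C1, and a single bond joins C5 to C6. C7, C5 and C6 each carry one hydrogen. C1 carries a cyanomethyl group, a methylene carbon joined to the cyano group.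

C7 and C1 are the two ring neighbours of C3, and C9 becomes attached to C7, the neighbour that carries a hydrogen. The ester group stays whole, with C9 keeping both of its oxygens. No hydrogen changes atoms, and the five-membered ring stays closed.

The double bonds of the ring change places as well. C7-C5 drops to a single bond. C6-C1 drops to a single bond. C5-C6 rises to a double bond. C3-C1 rises to a double bond.

New in the product is C7 as the saturated ring atom and stereocentre, bearing the ester group and its hydrogen, while C3 is now a ring alkene carbon bearing the methyl group.

Both barriers count from the reactant at its lowest located minimum, at B3LYP-D3(BJ)/def2-SVP in the gas phase, with geometries and harmonic frequencies of that level; in this class one molecule passes through the saddle point. Vibrations keep half a quantum each even at absolute zero: the zero-point energy; its change on the way to the saddle point goes into the barrier. This reaction's barrier: 29.8 kcal/mol in electronic energy, 28.3 kcal/mol with zero-point energy; the correction is -1.5 kcal/mol. In the 145 reactions counted for this class the median correction is -1.0 kcal/mol, four in five from -1.5 kcal/mol to -0.8 kcal/mol. What to try on a further reaction of the class: take off 1.0 kcal/mol, allow a margin of 0.5 kcal/mol; at least four cases in five stayed inside that. What the median correction gives here, 28.8 kcal/mol, misses the computed 28.3 kcal/mol by 0.5 kcal/mol: inside the margin.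

How often such an estimate holds was counted on some computed cases of the class; for further cases it may hold less often.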